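`CC[B:5](CC)[CH2:4][C:2](c1ccncc1)=[O:3]>>CC[B:5](CC)[O:3][C:2](c1ccncc1)=[CH2:4]`

`CC[B:5](CC)[CH2:4][C:2](COC(C)=O)=[O:3]>>CC[B:5](CC)[O:3][C:2](COC(C)=O)=[CH2:4]`

Each of the two reactions drawn here, read from left to right, is a 1,3-shift of boron from carbon to oxygen in an alpha-boryl ketone.

The single change between the two structures is the group on C2, the carbonyl carbon. In the 4-pyridyl member C2 bears a pyridine ring, attached through the ring carbon opposite the nitrogen; in the acetoxymethyl member it bears a methylene carbon that carries the alkoxy oxygen of an acetate ester. The remainder is common to both reactants: C2 is double-bonded to O3 and single-bonded to the methylene carbon C4, and C4 holds B5, a boron atom with two ethyl groups. In both reactions B5-O3 forms and B5-C4 breaks. The C2-O3 bond drops to a single bond, and C4-C2 rises to a double bond. C2 is bonded to both atoms that exchange boron, O3 and C4, which places the varied group one atom away from each of them; no bond to the group itself forms or breaks. Each product is a boron enolate, in which O3 bridges B5 and C2 and C4 ends the chain as a terminal methylene carbon, with the ethyl groups on boron and the varied group drawn as in the reactant.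

Gaps of 1.0 kcal/mol or less are left uncalled; one set of geometries, from the gas phase, serves both media; every barrier below is an electronic energy at B3LYP-D3(BJ)/def2-SVP; a barrier means, for both members, the height above the reactant at its lowest located minimum.

In the gas phase one finds a barrier of 9.0 kcal/mol for the 4-pyridyl member and of 14.0 kcal/mol for the acetoxymethyl member, a gap of 5.0 kcal/mol with the 4-pyridyl member as the lower.

For the 4-pyridyl member the barrier in a conductor-like polarizable continuum model of toluene is 10.0 kcal/mol, for the acetoxymethyl member it is 14.2 kcal/mol: the 4-pyridyl member has the lower barrier, by 4.2 kcal/mol.

The 4-pyridyl member's barrier moves by +1.0 kcal/mol from the gas phase to the conductor-like model of toluene, the acetoxymethyl member's by +0.2 kcal/mol; with its sign, as the acetoxymethyl member's barrier less the 4-pyridyl member's, the gap reads +5.0 kcal/mol and then +4.2 kcal/mol: a move of 0.8 kcal/mol.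

Over 30 counted pairs, made of 35 reactions of this class, the sizes of the moves have these medians: 0.5 kcal/mol for a barrier, 0.3 kcal/mol for a gap; for eight of ten gaps the move is 0.8 kcal/mol or less; of the 23 pairs with a called gap in the gas phase the order is the same in the conductor-like model of toluene for 22, the other way round for none and too close to call for 1; this pair is one of those counted.

Turning to a further pair of the class, carry the gap over from the gas phase to the conductor-like model of toluene unchanged and allow 0.8 kcal/mol, which covers eight cases of ten; a barrier by itself moves by 0.5 kcal/mol in the median, more than a gap (0.3 kcal/mol) but less than twice as far; these numbers leave aside how near the continuum model comes to the truth.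

For this pair the gap's move is 0.8 kcal/mol: within the 0.8 kcal/mol that covers eight cases of ten; and the order stands: the lower barrier is the 4-pyridyl member's in the gas phase and in the conductor-like model of toluene.

How often such an estimate holds was counted on some computed cases of the class; for further cases it may hold less often.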